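Three bonds have to be made and two broken in `CO/[CH:7]=[CH:6]/C.C[C:9](=[O:2])[O:8][OH:4]>>CO[C@H:7]1[C@H:6](C)[O:4]1.C[C:9]([OH:2])=[O:8]`: C6-O4, C7-O4 and H4-O2 form, and O4-H4 and O4-O8 break. As drawn, from left to right, this step is an epoxidation of an alkene by a peracid (the Prilezhaev reaction).

What are the two molecules on the left? The first, `C/[CH:6]=[CH:7]/OC`, is an enol ether. Its carbon-carbon double bond is C6-C7, with a methoxy group on C7 and a methyl group on C6, and each of these two carbons also carries one hydrogen. The second, `C[C:9](=[O:2])[O:8][OH:4]`, is peracetic acid. Its carbonyl carbon C9 bears a methyl group, a double bond to O2 and a single bond to O8; O8 is joined to O4, and O4 carries H4.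

Which oxygen reaches the alkene? It is O4, the end of the peroxide chain. C6-O4 and C7-O4 form, and O4-O8 breaks, so O4 parts from the acid.

Where does H4 go? O4-H4 breaks and H4-O2 forms, so this hydrogen passes from O4 to the carbonyl oxygen O2.

What becomes of the remaining acid atoms? C9-O2 drops to a single bond and O8-C9 rises to a double bond. The two oxygens on C9 thus exchange their roles: O2 is now the hydroxyl oxygen, O8 the carbonyl oxygen.

And the alkene? C6-C7 drops to a single bond.

What is new in the products? In `CO[C@@H:7]1[O:4][C@H:6]1C` an epoxide ring of three atoms, C6, C7 and O4, carries the methoxy group on C7 and the methyl group on C6. The other product, `CC(=O)O`, is acetic acid.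

Both barriers are electronic energies in the gas phase, counted from the separated molecules, on geometries from B3LYP-D3(BJ)/def2-SVP. From M06-2X/def2-TZVP to ωB97M-V/def2-TZVP this step's barrier goes from 22.8 kcal/mol to 19.2 kcal/mol: by -3.6 kcal/mol. Its class, 176 steps computed alike, has a median of -3.9 kcal/mol for that change, with eight of ten from -4.4 kcal/mol to -3.1 kcal/mol: this step lies inside that span. What to allow for on a next step of this class computed alike: 0.8 kcal/mol around the barrier at M06-2X/def2-TZVP with the class's median added, as in eight of ten or more of these steps. For this step the sum is 18.9 kcal/mol and the barrier at ωB97M-V/def2-TZVP 19.2 kcal/mol: 0.3 kcal/mol apart, within the allowance; with nothing added the two barriers lie 3.6 kcal/mol apart; this step is one of the 176 steps counted.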